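`CO[c:6]1[cH:2][cH:8]o[cH:5]1.C1CC1[CH:9]=[O:3]>>CO[C:6]1=[CH:2][C@H:8]2O[C@@H:5]1[C@@H:9](C1CC1)[O:3]2`

`Br[c:6]1[cH:2][cH:8]o[cH:5]1.C1CC1[CH:9]=[O:3]>>Br[C:6]1=[CH:2][C@@H:8]2O[C@H:5]1[C@H:9](C1CC1)[O:3]2`

Each of the two reactions drawn here, read from left to right, is a hetero-Diels-Alder reaction of a diene with a heterodienophile.

Swap one group and you have the other reaction: C6 of the furan carries a methoxy group in the methoxy member and a bromine atom in the bromo member. Nothing else in the drawings differs, apart from that group and the handedness of the products, which is arbitrary, as each reaction gives both enantiomers. Each furan is a five-membered ring of C5, C6, C2, C8 and one oxygen, with hydrogens on C2, C5 and C8. The partner in both is cyclopropanecarbaldehyde: C9 holds the cyclopropyl ring and a hydrogen, and is double-bonded to O3. Two bonds form, C5-C9 and C8-O3, and no bond breaks. In the same step C5-C6, C2-C8 and C9-O3 each drop to a single bond, and C6-C2 rises to a double bond. The changed group sits on C6, which takes part in neither new bond but is bonded directly to C5, an atom that gains one. C8, the other atom that gains one, is reached from C6 through C2. Each product is a bridged bicycle. C5 and C8 are the bridgeheads, joined by the original ring oxygen, by the C6-C2 unit and by the new C9-O3 link. C6 keeps its group, on the one carbon-carbon double bond left in the product, and C9 keeps its cyclopropyl ring.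

Either member's barrier starts from the separated molecules; the numbers compared are electronic energies in the gas phase; both levels are asked on one set of geometries, optimised at B3LYP-D3(BJ)/def2-SVP; gaps of 1.0 kcal/mol or less are left uncalled. The barriers at B3LYP/def2-SVP are 28.8 kcal/mol for the methoxy member and 32.9 kcal/mol for the bromo member: the methoxy member has the lower one, by 4.1 kcal/mol. At B3LYP-D3(BJ)/def2-SVP one finds a barrier of 21.6 kcal/mol for the methoxy member and of 25.4 kcal/mol for the bromo member; between the two lies a gap of 3.8 kcal/mol, the methoxy member being the lower. Set against B3LYP/def2-SVP, B3LYP-D3(BJ)/def2-SVP moves the methoxy member's barrier by -7.2 kcal/mol and the bromo member's by -7.5 kcal/mol; taken as the bromo member's barrier less the methoxy member's, the gap is +4.1 kcal/mol at B3LYP/def2-SVP and +3.8 kcal/mol at B3LYP-D3(BJ)/def2-SVP, a move of 0.3 kcal/mol. For the 509 pairs counted in this class, which 516 reactions make up, a gap moves by 0.3 kcal/mol in the median where a barrier moves by 7.2 kcal/mol (sizes alone), and by 0.8 kcal/mol or less in eight pairs of ten; where the gap is called at B3LYP/def2-SVP, in 349 pairs, the order holds at B3LYP-D3(BJ)/def2-SVP in 322, turns in 2 and is too close to call in 25; the count holds this pair too. With a further pair of the class in view, the gap at B3LYP/def2-SVP carries over to B3LYP-D3(BJ)/def2-SVP as it is, within 0.8 kcal/mol in eight cases of ten; a single barrier is another matter: its median move, 7.2 kcal/mol, is at least twice the gap's, 0.3 kcal/mol; what is counted is how the change of level carries through a pair, not the error of either level. This pair's own move of the gap, 0.3 kcal/mol, lies within the 0.8 kcal/mol of eight in ten; the pair's order holds: the methoxy member has the lower barrier at B3LYP/def2-SVP and at B3LYP-D3(BJ)/def2-SVP.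

How often such an estimate holds was counted on some computed cases of the class; for further cases it may hold less often.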